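I start with the drawing and nothing else. Here is the vinyl member: `C=C/[CH:9]=[N+:1](/C)[CH2-:4].FC(F)(F)[C:6]#[CH:7]>>C=C[C@H:9]1[N:1](C)[CH2:4][C:6](C(F)(F)F)=[CH:7]1`. On the left partner, N1 sits in the middle and bears a methyl group. C4 on one side of it is a bare methylene end. C9 on the other side bears a hydrogen and the vinyl group. The right partner is `[CH:7]#[C:6]C(F)(F)F`. C6 bears the trifluoromethyl group and C7 bears a hydrogen.

What forms? I read two new bonds, C9-C7 and C4-C6. I am sure of that for all four members. The drawn product has a five-membered ring made of N1, C4, C6, C7 and C9. C7-C6 is drawn triple on the left of the arrow and double on the right. In the vinyl member, C9-N1 drops to a single bond.

Now the other partners. The 4-fluorophenyl member starts from `[CH2-:4]/[N+:1](C)=[CH:9]\c1ccc(F)cc1`. The 4-nitrophenyl member starts from `[CH2-:4]/[N+:1](C)=[CH:9]\c1ccc([N+](=O)[O-])cc1`. The acetyl member starts from `[CH2-:4]/[N+:1](C)=[CH:9]\[C:8](C)=[O:2]`. The alkyne stays the same throughout. The change sits on C9 and nowhere else, directly on a reacting atom. C4 keeps its two hydrogens every time.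

I sort the members by what touches C9. Two of them put a double bond right next to it. In the vinyl member that is a carbon-carbon double bond. In the acetyl member it is C8, double-bonded to O2 and bearing a methyl group. The other two put a benzene ring on C9. Fluorine and the nitro group each sit on the ring carbon opposite the one bound to C9. That gives me two pairs.

What would a forecaster make of these structures? The forecaster reasoned that the trifluoromethyl group would leave the alkyne short of electrons. It reasoned that the filled orbital of the C9 partner would meet the empty orbital of the alkyne. The forecaster expected that vinyl would give the lowest barrier, because it should push that filled orbital up and take no density away. The forecaster expected that 4-fluorophenyl would come second, since it should be nearly neutral and should spread the charge somewhat better. The 4-nitrophenyl barrier should be higher again, since that ring would pull density out of the partner. The acetyl barrier should be the highest, since a carbonyl right on C9 would withdraw strongly and would lose conjugation as C9 turns tetrahedral.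

Time for energies. The level is ωB97M-V/def2-TZVP//B3LYP-D3(BJ)/def2-SVP in the gas phase, the energies are given in electronic energy and a barrier is counted from the separated molecules, unless something else is named. The blind forecast that the barriers would rise in the order the vinyl member, the 4-fluorophenyl member, the 4-nitrophenyl member and the acetyl member holds as far as the calculation tells them apart: in rising order of the barrier in electronic energy above the separated molecules at ωB97M-V/def2-TZVP//B3LYP-D3(BJ)/def2-SVP in the gas phase: the vinyl member, -5.6 kcal/mol, and the 4-fluorophenyl member, -4.8 kcal/mol, about the same; the 4-nitrophenyl member, -3.4 kcal/mol; the acetyl member, 0.1 kcal/mol. The whole spread comes to a range of 5.7 kcal/mol between the lowest and the highest value of the barrier in electronic energy above the separated molecules at ωB97M-V/def2-TZVP//B3LYP-D3(BJ)/def2-SVP in the gas phase in the series.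

I take one quantity at a time, beginning with the energy of the overall change. In rising order of the reaction energy in electronic energy between the separate, relaxed molecules of the two sides at ωB97M-V/def2-TZVP//B3LYP-D3(BJ)/def2-SVP in the gas phase: the 4-fluorophenyl member, -94.1 kcal/mol; the 4-nitrophenyl member, -90.8 kcal/mol, and the vinyl member, -90.4 kcal/mol, about the same; the acetyl member, -78.8 kcal/mol. Does the reaction energy go along with the barrier here?

Among the four members, in every pair that differs in both, the lower barrier in electronic energy above the separated molecules at ωB97M-V/def2-TZVP//B3LYP-D3(BJ)/def2-SVP in the gas phase goes with the lower reaction energy between the separate, relaxed molecules of the two sides; in one further pair the barrier differs though the reaction energy does not.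

Next I look inside the transition states. Charges are IAO charges and bond orders are Wiberg bond orders in the IAO basis, at B3LYP-D3(BJ)/def2-SVP. The transition state is early in all four members. On average the two forming bonds stand at 13% of their change in bond order at the transition state of the vinyl member, and on average the two forming bonds stand at 14% of their change in bond order at the transition state of the 4-fluorophenyl member. On average the two forming bonds stand at 17% of their change in bond order at the transition state of the 4-nitrophenyl member, and on average the two forming bonds stand at 21% of their change in bond order at the transition state of the acetyl member. I set the two new bonds against each other in the vinyl and acetyl members. C4-C6 and C9-C7 are about equally far along at the transition state of the vinyl member, and at the transition state of the acetyl member, C4-C6 and C9-C7 are about equally far along.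

I pick one distance now. In rising order of the length of C4-C6 at the transition state: the acetyl member, 2.38 Å; the 4-nitrophenyl member, 2.43 Å; the vinyl member, 2.49 Å, and the 4-fluorophenyl member, 2.51 Å, about the same. Does the C4-C6 distance go along with the barrier?

Among the four members, in every pair that differs in both, the lower barrier in electronic energy above the separated molecules at ωB97M-V/def2-TZVP//B3LYP-D3(BJ)/def2-SVP in the gas phase goes with the longer C4-C6 distance at the transition state.

Then the charges, beginning at the carbon that carries the varied group. In rising order of the charge on C9 at the transition state: the acetyl member, -0.19 e; the 4-fluorophenyl member, -0.14 e, and the vinyl member, -0.14 e, and the 4-nitrophenyl member, -0.13 e, about the same. I move to the methylene end. In rising order of the charge on C4 at the transition state: the 4-fluorophenyl member, -0.29 e, and the vinyl member, -0.29 e, about the same; the 4-nitrophenyl member, -0.25 e; the acetyl member, -0.21 e. Does the charge on C4 go along with the barrier?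

Among the four members, in every pair that differs in both, the lower barrier in electronic energy above the separated molecules at ωB97M-V/def2-TZVP//B3LYP-D3(BJ)/def2-SVP in the gas phase goes with the more negative charge on C4 at the transition state.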